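How high is the barrier for `C[C:9](=O)[O:5]/[CH:3]=[CH:8]\[CH:7]=[N:2]\C(F)(F)F>>C[C:9](=O)[N:2](C(F)(F)F)/[CH:7]=[CH:8]\[CH:3]=[O:5]`, and what does its transition state look like?

The forecaster pictured a cyclic transition state with the carbonyl carbon C9 shuttled between O5 and N2. The forecaster reasoned that the double bonds of the chain would shift in the same motion.

The step drawn here, read from left to right, is a 1,5-shift of an acyl group from oxygen to nitrogen.

Keep the drawing in front of you and follow the atoms one at a time. C9 is the acetyl carbon on O5. C3 carries O5 and is double-bonded to C8, C8 is joined to C7, and C7 is double-bonded to N2. N2 bears the trifluoromethyl group. In the drawn product, N2-C9 forms and O5-C9 breaks. C3-O5 and C7-C8 rise to double bonds, while N2-C7 and C8-C3 drop to single bonds.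

Now the forecaster's case for the height and the shape. The forecaster reasoned that the trifluoromethyl group would leave the nitrogen lone pair a reluctant nucleophile. The forecaster expected this to push the barrier up. The forecaster thought O5 a well stabilised leaving partner because its vinyl carbon would end up as a carbonyl carbon. It reasoned that nothing around the molecule could stabilise charge separation, and it concluded that the process would stay concerted. It expected a weak nucleophile and a good leaving oxygen to leave the two bonds to C9 nearly balanced, and it judged that the transition state would be central.

Let us take the calculation one question at a time, starting with the height. The level is ωB97M-V/def2-TZVP//B3LYP-D3(BJ)/def2-SVP in the gas phase and the energies are given in electronic energy, unless something else is named; a barrier is counted from the minimum at the reactant end of the path. The calculation gives a barrier in electronic energy above the minimum at the reactant end of the path at ωB97M-V/def2-TZVP//B3LYP-D3(BJ)/def2-SVP in the gas phase that comes to 15.3 kcal/mol. The blind forecast of 30.0 kcal/mol for the barrier in electronic energy above the minimum at the reactant end of the path at ωB97M-V/def2-TZVP//B3LYP-D3(BJ)/def2-SVP in the gas phase came out 14.7 kcal/mol too high. The step as a whole carries a 1.1 kcal/mol reaction energy in electronic energy between the minima at the two ends of the path at ωB97M-V/def2-TZVP//B3LYP-D3(BJ)/def2-SVP in the gas phase.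

Now to the geometry of the two bonds at C9. The oxygen side shows O5-C9 at 1.40 Å at the reactant end of the path and O5-C9 at 1.74 Å at the transition state. The forecast of 1.75 Å for O5-C9 came out 0.01 Å too long, which counts as a hit. On the nitrogen side, the path offers N2-C9 at 1.46 Å at the product end of the path along with N2-C9 at 1.88 Å at the transition state. The forecast of 1.80 Å for N2-C9 came out 0.08 Å too short, which counts as a hit.

Now the look of the transition state. Charges are IAO charges and bond orders are Wiberg bond orders in the IAO basis, at B3LYP-D3(BJ)/def2-SVP. Along the chain stand a bond order of 1.36 for C7-C8 at the transition state and a bond order of 1.42 for C3-O5. Next to them come a bond order of 1.48 for N2-C7 and a bond order of 1.40 for C8-C3. The nitrogen carries -0.34 e on N2 at the reactant end of the path and -0.29 e on N2 at the transition state. The oxygen carries -0.32 e on O5 at the reactant end of the path and -0.37 e on O5 at the transition state. The acetyl carbon carries 0.54 e on C9 at the reactant end of the path and 0.52 e on C9 at the transition state. The two bonds at C9 have a bond order of 0.43 for N2-C9 and a bond order of 0.48 for O5-C9. N2-C9 stands at 45% of its change in bond order, and O5-C9 stands at 50% of its change in bond order. The two forming and breaking bonds have made 47% of their change in bond order on average. The blind forecast that the transition state would be central holds: the transition state is central.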